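Notes for later. Methoxy member: `CO[C-:5]([CH:3]=[CH2:6])[N+:4]#[C:1]C>>CO[C:5]1=[CH:3][CH2:6][C:1](C)=[N:4]1`. Ethyl member: `CC[C-:5]([CH:3]=[CH2:6])[N+:4]#[C:1]C>>CC[C:5]1=[CH:3][CH2:6][C:1](C)=[N:4]1`.

Taken from left to right as drawn, each of the two reactions is a 1,5-electrocyclisation of a C-vinyl nitrile ylide.

One change separates the two: C5 carries the methoxy group in the methoxy member and the ethyl group in the ethyl member. Left-hand side, both cases: an open chain with a formal minus charge on C5 and a formal plus charge on N4. C5 bears the vinyl group, C3 double-bonded to C6, and N4 has a triple bond to C1. Right-hand side, both cases: an uncharged five-membered ring. Its atoms run C5, C3, C6, C1, N4 and back to C5. New on the right is the C1-C6 bond, which closes the ring. No bond is lost. C5-C3 rises to a double bond, C3-C6 drops to a single bond, and the triple bond at N4 is a double bond on the right. The changed group sits on C5 on both sides, directly on an atom whose bonds change; in the ring, that atom lies between N4 and C3.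

The four numbers rest on the structures optimised at B3LYP-D3(BJ)/def2-SVP; a reaction energy is, for both members, the difference between the reactant and the product, each at its lowest located minimum, left-hand side subtracted from right-hand side; a difference of 1.0 kcal/mol or less is too close to call; above that, the lower reaction energy is the more negative or less positive one; gas phase and electronic energy are common to the four reaction energies.

The methoxy member has a reaction energy of -44.9 kcal/mol at B3LYP/def2-SVP, the ethyl member one of -41.9 kcal/mol; the methoxy member's reaction energy is the lower of the two, by 3.0 kcal/mol.

At B3LYP-D3(BJ)/def2-SVP the methoxy member shows a reaction energy of -45.8 kcal/mol, the ethyl member one of -42.4 kcal/mol: the methoxy member is lower in reaction energy by 3.4 kcal/mol.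

Run the ethyl member's reaction forwards and the methoxy member's backwards, on paper: the energy of that exchange is the ethyl member's reaction energy less the methoxy member's.

The methoxy member's reaction energy shifts by -0.9 kcal/mol between B3LYP/def2-SVP and B3LYP-D3(BJ)/def2-SVP; the ethyl member's shifts by -0.5 kcal/mol; the difference was +3.0 kcal/mol and becomes +3.4 kcal/mol: a change of 0.4 kcal/mol.

From 108 reactions of this class 121 pairs were formed and counted: 0.5 kcal/mol is the median size of a difference's change, 0.9 kcal/mol that of a reaction energy's shift; in eight pairs out of ten the change is 0.9 kcal/mol or less; a lower member can be named at B3LYP/def2-SVP in 87 pairs: at B3LYP-D3(BJ)/def2-SVP the same member is lower in 78, the other in none, and the call is too close in 9; this pair is one of the pairs counted for the class.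

For one more pair from the class, no correction is applied: the difference at B3LYP/def2-SVP is taken over at B3LYP-D3(BJ)/def2-SVP, and eight times out of ten that misses by 0.9 kcal/mol or less; the ranking is kept in 78 of 87 ranked pairs; one reaction energy alone shifts by 0.9 kcal/mol in the median, more than the 0.5 kcal/mol of a difference but short of double; what is measured is the change of level, not the error of either level.

Held against that rule, this pair's difference changes by 0.4 kcal/mol, within the rule's 0.9 kcal/mol; the ranking is the same both times: the methoxy member lies lower at B3LYP/def2-SVP and at B3LYP-D3(BJ)/def2-SVP.

How often such an estimate holds was counted on some computed cases of the class; for further cases it may hold less often.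

With the geometries unchanged, a better level, ωB97M-V/def2-TZVP, gives reaction energies of -54.4 kcal/mol for the methoxy member and -51.8 kcal/mol for the ethyl member.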